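`CC1(C)[CH2:2][N@@H+:3]1/[N:9]=[C:4](\[O-])O`

The bonds to be made and broken in this case are few: C2-H3 forms, while N3-H3 breaks and C2-N3 breaks. The reactant, `CC1(C)[CH2:2][N@@H+:3]1/[N:9]=[C:4](\[O-])O`, is drawn with a three-membered ring built from the dimethyl-substituted carbon, the methylene carbon C2 and the positively charged nitrogen N3. N3 carries H3 and is attached outside the ring to N9, which in turn is drawn doubly bonded to C4, the carbon that holds a hydroxyl group and a negatively charged oxygen. The product, `CC(C)([CH3:2])/[N:3]=[N:9]/[C:4](=O)O`, has no ring. C2 has become a methyl carbon through the arrival of the former H3, so the quaternary carbon now bears a tert-butyl pattern of three methyl groups. In the drawings N3-N9 and the bond from C4 to the negatively charged oxygen each rise to a double bond and C4-N9 drops to a single bond, and the formal charges of the reactant are gone.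

The named atoms C2, N3 and H3 make up the three-membered ring in which the hydrogen passes from nitrogen to carbon at the transition state, while changing bonds on the N9 side lie outside that ring. Several questions are left open by the drawings alone. Does the ring open while the hydrogen moves, or do these events come one after the other? Where on the path does the transition state lie? How high is the barrier?

Two conventions are needed for what comes next. On the bonding measure, by bond order is meant the Wiberg bond order in the IAO basis. On the energies, unless something else is named, an energy here is an electronic energy at B3LYP-D3(BJ)/def2-SVP in the gas phase, and a barrier is counted from the minimum at the reactant end of the path.

The place to begin is the ring bond and the position of H3 relative to its two possible partners. In the computed path, at 25% of the stretch of the path in which the bonds change the electronic energy at B3LYP-D3(BJ)/def2-SVP in the gas phase is 17.1 kcal/mol above the minimum at the reactant end of the path, with C2-H3 at 2.29 Å (bond order 0.00), N3-H3 at 1.03 Å (0.84), C2-N3 at 2.02 Å (0.53).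

The sequence of the bond changes is the next matter, and it is addressed for the ring bond against the new bond to hydrogen. As for that sequence, along the path C2-N3 changes before C2-H3. For the bond that gives the hydrogen up, along the path N3-H3 lags behind C2-N3. The relative timing of the two bonds to H3 is not settled by the calculation and is left open in this discussion. On the overall form of the profile, the path runs in two stages through a single transition state, with no minimum between them.

The position of the saddle point can now be stated: the transition state comes at 68% of the stretch of the path in which the bonds change. The calculation gives for the height of this point a barrier in electronic energy above the minimum at the reactant end of the path at B3LYP-D3(BJ)/def2-SVP in the gas phase that comes to 29.7 kcal/mol. A single-point evaluation on the same geometries yields a barrier in electronic energy above the minimum at the reactant end of the path at ωB97M-V/def2-TZVP//B3LYP-D3(BJ)/def2-SVP in the gas phase that comes to 37.3 kcal/mol.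

What remains is the product end, where the matters of interest are the distance of H3 from each of its partners and the separation of the two former ring atoms. Close to the end of the path, at 99% of the stretch of the path in which the bonds change the electronic energy at B3LYP-D3(BJ)/def2-SVP in the gas phase is 4.2 kcal/mol below the minimum at the reactant end of the path, with C2-H3 at 1.11 Å (bond order 0.90), N3-H3 at 1.92 Å (0.04), C2-N3 at 2.16 Å (0.06).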